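`[CH:5]#[N+:1][NH-:3].CC[C:4](C)=[CH2:2]>>CC[C@:4]1(C)[CH:5]=[N:1][NH:3][CH2:2]1`

`[CH:5]#[N+:1][NH-:3].COC[C:4](C)=[CH2:2]>>COC[C@@:4]1(C)[CH:5]=[N:1][NH:3][CH2:2]1`

Read from left to right, both reactions drawn here are of one class: each is a 1,3-dipolar cycloaddition of a nitrile imine to an alkene.

Same in the ethyl member and the methoxymethyl member: the nitrile imine, with a hydrogen on C5 and one on N3, a formal positive charge on N1 and a formal negative charge on N3; and the alkene unit, with its methylene end C2 double-bonded to C4, which also carries a methyl group. Two bonds form, C5-C4 and N3-C2, and no bond breaks. C4-C2 drops to a single bond. C5-N1 is triple in the drawn nitrile imine and double in the product. The one change is the group on C4: ethyl in the ethyl member, methoxymethyl in the methoxymethyl member. It sits directly on a reacting atom, one that gains a bond. Each product is a neutral five-membered ring of C4, C5, N1, N3 and C2, with C4 a ring carbon holding the methyl group and the changed group.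

The numbers compared are electronic energies in the gas phase; the zero of both barriers is the separated molecules; at 1.0 kcal/mol or less a gap counts as too close to call; no structure is optimised anew for either level: the geometries are those of B3LYP-D3(BJ)/def2-SVP. At B3LYP-D3(BJ)/def2-SVP one finds a barrier of 8.2 kcal/mol for the ethyl member and of 4.9 kcal/mol for the methoxymethyl member; the gap is 3.3 kcal/mol, and the lower barrier is the methoxymethyl member's. For the ethyl member the barrier at ωB97M-V/def2-TZVP is 11.6 kcal/mol, for the methoxymethyl member it is 8.4 kcal/mol; between the two lies a gap of 3.2 kcal/mol, the methoxymethyl member being the lower. Between B3LYP-D3(BJ)/def2-SVP and ωB97M-V/def2-TZVP the two barriers move by +3.4 kcal/mol (the ethyl member) and +3.5 kcal/mol (the methoxymethyl member): the gap (the methoxymethyl member's barrier less the ethyl member's) goes from -3.3 kcal/mol to -3.2 kcal/mol and so moves by 0.1 kcal/mol. Taking the counted pairs of the class together, 52 pairs of 65 reactions, a gap moves by 0.2 kcal/mol in the median where a barrier moves by 3.6 kcal/mol (sizes alone), and by 0.4 kcal/mol or less in eight pairs of ten; the order that is called at B3LYP-D3(BJ)/def2-SVP, in 33 pairs, stands at ωB97M-V/def2-TZVP in 32, is turned round in none and is too close to call in 1; this pair is one of those counted. As for a further pair of this class, the gap at B3LYP-D3(BJ)/def2-SVP stands for the gap at ωB97M-V/def2-TZVP, give or take 0.4 kcal/mol in eight cases of ten; a single barrier is another matter: its median move, 3.6 kcal/mol, is at least twice the gap's, 0.2 kcal/mol; none of these numbers says how accurate either level is. Here the gap moves by 0.1 kcal/mol and so lies within the 0.4 kcal/mol that eight of ten keep; the order of the two holds, with the methoxymethyl member the lower at B3LYP-D3(BJ)/def2-SVP as at ωB97M-V/def2-TZVP.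

How often such an estimate holds was counted on some computed cases of the class; for further cases it may hold less often.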